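`COC(=O)c1ccc(/[CH:8]=[CH:4]/[CH2:2][SiH3:5])cc1`

A: Look at what sits on the reacting atoms. C2 is a methylene carbon carrying the silyl group, whose silicon is Si5. C2 is joined to C4, and C4 is double-bonded to C8. C8 carries a benzene ring, and that ring has a methyl ester group para to C8.

B: So the silicon starts at one end of a three-carbon chain, and the ring-bearing carbon is the other end. Draw the whole change.

A: Drawn out, it is `COC(=O)c1ccc(/[CH:8]=[CH:4]/[CH2:2][SiH3:5])cc1>>COC(=O)c1ccc([C@H:8]([CH:4]=[CH2:2])[SiH3:5])cc1`.

B: Which bonds change?

A: Si5-C8 forms and Si5-C2 breaks. C2-C4 rises to a double bond, and C4-C8 drops to a single bond. On the right, C8 holds a hydrogen, the ring, the silyl group and C4, and C2 is a methylene end.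

A: The step drawn here, read from left to right, is a 1,3-silyl shift of an allylsilane.

B: Two questions, then. How high does the saddle point of this step stand? And if someone asks for the barrier of this one saddle point, how many different numbers can they be handed?

A: Start with the convention: unless something else is named, an energy here is an electronic energy at ωB97M-V/def2-TZVP on geometries from B3LYP-D3(BJ)/def2-SVP in the gas phase, and a barrier is counted from the reactant at its lowest located minimum.

B: On that footing, how high is it?

A: The calculation finds for this step a barrier in electronic energy above the reactant at its lowest located minimum at ωB97M-V/def2-TZVP//B3LYP-D3(BJ)/def2-SVP in the gas phase that comes to 46.7 kcal/mol.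

B: Keep the geometries and change the level. What comes out?

A: On the geometries optimised at B3LYP-D3(BJ)/def2-SVP, the saddle point's and those of the minima on both sides, the barrier in electronic energy above the reactant at its lowest located minimum in the gas phase comes to 47.2 kcal/mol at B3LYP-D3(BJ)/def2-SVP, 49.6 kcal/mol at B3LYP/6-31G(d), 44.6 kcal/mol at M06-2X/def2-TZVP, 49.3 kcal/mol at ωB97X-D/def2-SVP and 46.7 kcal/mol at ωB97M-V/def2-TZVP.

B: Take the level of the geometries as the reference. What does each of the others do to its number?

A: Taking them one at a time, in electronic energy in the gas phase, the change from B3LYP-D3(BJ)/def2-SVP to B3LYP/6-31G(d)//B3LYP-D3(BJ)/def2-SVP raises the barrier, counted from the reactant at its lowest located minimum, by 2.4 kcal/mol. On the next comparison, in electronic energy in the gas phase, the change from B3LYP-D3(BJ)/def2-SVP to M06-2X/def2-TZVP//B3LYP-D3(BJ)/def2-SVP lowers the barrier, counted from the reactant at its lowest located minimum, by 2.6 kcal/mol. And for the remaining pair, in electronic energy in the gas phase, the change from B3LYP-D3(BJ)/def2-SVP to ωB97X-D/def2-SVP//B3LYP-D3(BJ)/def2-SVP raises the barrier, counted from the reactant at its lowest located minimum, by 2.0 kcal/mol.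

B: That leaves the medium. The calculation has two solvents, each in two continuum models. What happens to the barrier in each?

A: For the first solvent, going from the gas phase to a conductor-like polarizable continuum model of acetonitrile at B3LYP-D3(BJ)/def2-SVP, in electronic energy, lowers the barrier, counted from the reactant at its lowest located minimum, by 1.3 kcal/mol. With its second model, going from the gas phase to the SMD (solvation model based on density) continuum model of acetonitrile at B3LYP-D3(BJ)/def2-SVP, in electronic energy, moves the barrier, counted from the reactant at its lowest located minimum, by 0.9 kcal/mol, which counts as about the same. Turning to the other solvent, going from the gas phase to a conductor-like polarizable continuum model of toluene at B3LYP-D3(BJ)/def2-SVP, in electronic energy, moves the barrier, counted from the reactant at its lowest located minimum, by 0.7 kcal/mol, which counts as about the same. And with its second model, going from the gas phase to the SMD (solvation model based on density) continuum model of toluene at B3LYP-D3(BJ)/def2-SVP, in electronic energy, moves the barrier, counted from the reactant at its lowest located minimum, by 0.1 kcal/mol, which counts as about the same.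

B: Where does the step lead, once the silyl group has arrived on the ring-bearing carbon?

A: The step has a reaction energy of 4.5 kcal/mol in electronic energy between the minima at the two ends of the path at ωB97M-V/def2-TZVP//B3LYP-D3(BJ)/def2-SVP in the gas phase. The path shows a reaction energy of 6.6 kcal/mol in electronic energy between the minima at the two ends of the path at B3LYP-D3(BJ)/def2-SVP in the gas phase.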